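Exam question: in the step `C/[CH:6]=[S+:8]/[O-:7].C[C:1]#[C:2]Br>>C[C@H:6]1[S:8][O:7][C:2](Br)=[C:1]1C`, which bonds change, and how high is the barrier?

The ring of atoms in which the bonds change runs from C6 through S8, O7, C2 and C1 back to C6, five atoms at the transition state. Three of them come from `C/[CH:6]=[S+:8]/[O-:7]`. There C6 carries a methyl group and one hydrogen and is doubly bonded to S8, and S8 carries O7, with S8 drawn positive and O7 drawn negative. The other two come from the alkyne `C[C:1]#[C:2]Br`, in which a triple bond joins C1, bearing a methyl group, to C2, bearing the bromine.

Reading the structures forward, the sulfur compound offers a chain of three atoms with C6 and O7 at its ends, and the alkyne offers two carbons. Joining each end of the chain to one alkyne carbon closes a ring. The product `C[C:1]1=[C:2](Br)[O:7][S:8][C@@H:6]1C` says which end goes where: C6 is joined to C1, and O7 is joined to C2. So two bonds form in this step, C6-C1 and O7-C2, and the two methyl-bearing carbons end up as neighbours while the bromine stays on the carbon attached to oxygen. C6-S8 drops to a single bond. C1-C2 is a double bond in the product. S8-O7 is drawn single on both sides. C6 now has four different neighbours, hydrogen, a methyl group, S8 and C1, and the product is drawn with one configuration at that carbon. S8 is bonded to C6 and O7, O7 is bonded to S8 and C2, and neither atom carries a sign as drawn in the product. That leaves the height of the barrier.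

No structure was relaxed in a solvent: each number there rests on single points at the gas-phase geometries and is set against the gas phase; energies are electronic, at B3LYP-D3(BJ)/def2-SVP, the barrier counted from the complex of the two partners; 0.5 kcal/mol or less counts as about the same. For this step the calculation gives a barrier of 18.5 kcal/mol in the gas phase. Acetonitrile raises the barrier by 1.8 kcal/mol in the conductor-like model and raises it by 0.8 kcal/mol in SMD. Toluene raises the barrier by 1.0 kcal/mol in the conductor-like model and raises it by 0.4 kcal/mol in SMD: the second counts as about the same as in the gas phase. Acetonitrile leaves the barrier 0.8 kcal/mol above where toluene leaves it, both in the conductor-like model. By charge is meant the IAO charge. The labelled atoms are C6, S8 and O7 of the sulfur compound and C1 and C2 of the alkyne; at them C6-C1 and O7-C2 form, C6-S8 drops to a single bond, C1-C2 drops to a double bond, and S8-O7 is drawn single on both sides. The labelled atoms bear 0.41 e less charge, whatever its sign, at the transition state than at the reactant end of the path. In every 100 steps computed alike whose labelled atoms bear over 0.10 e less charge, signs aside, at the transition state, acetonitrile in the conductor-like model lowers the barrier in 30, raises it in 35 and leaves it about the same in 35: this step belongs to the 35 with the higher barrier; in SMD acetonitrile raises this step's barrier. A basis as small as def2-SVP describes oxidised sulfur poorly. On the same geometries the more reliable ωB97M-V/def2-TZVP gives this step a gas-phase barrier of 26.5 kcal/mol.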